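I start from the drawing: `N[CH2:8][CH2:9][OH:10].CC(O)[C:1](=[O:5])[NH2:3]>>[O:10]=[CH2:9].CC(O)[C:1]([OH:5])([NH2:3])[CH2:8]N`. On the left, C8 carries an amino group and is bonded to C9. C9 carries the oxygen O10, and H10 sits on O10, so that end is a hydroxyl group. In the other partner, C1 is the carbonyl carbon of an amide group. It carries O5 through a double bond, the nitrogen N3, and a side chain: one carbon with a hydroxyl group and a methyl group. On the right, C9 and O10 stand alone as `[CH2:9]=[O:10]`. C1 now carries four groups: the hydroxyl group O5-H10, the nitrogen N3, the same side chain, and C8 with its amino group.

Now I list the changes and commit to the list. Two bonds form: C1-C8 and O5-H10. Two bonds break: C9-C8 and O10-H10. C9-O10 gains double-bond character. C1-O5 drops to a single bond. Six of the seven named atoms form a ring at the transition state, and C1-N3, a bond that changes only in its computed order, lies outside it. I take that ring as C1, O5, H10, O10, C9 and C8. So H10 travels from O10 to O5, and C8 travels from C9 to C1. That settles who moves where.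

I have no number yet, so I set down the forecaster's case. The forecaster judged the step costly. It reasoned that the amide carbonyl would be a poor acceptor. The forecaster reasoned that the nitrogen lone pair would already saturate C1 with electron density, so forming C1-C8 would need a considerable push. The forecaster judged the neutral alcohol a weak hydrogen donor and C9-C8 an ordinary unactivated single bond. The forecaster expected the product side to be less stable than the starting side, so the transition state should sit late. It reasoned that a proton moving between two oxygens would be the easiest motion of the set. O10-H10 should therefore change before C1-C8. The forecaster pictured a zwitterion-like region ahead of the heavy-atom changes, and the path would then run in two stages.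

Now I turn to the calculation. I need a convention for the energies. What follows is electronic energy at B3LYP-D3(BJ)/def2-SVP in the gas phase wherever nothing else is named, with each barrier counted from the complex of the two partners. I need one for the bonds as well. The bond orders are of Wiberg's kind, in the IAO basis and the charges are IAO charges.

I walk the path in order. Four bonds are on my list to watch: the two around H10 and the two around C8. Here is my first stop on the climb. 24% into the stretch of the path in which the bonds change, the electronic energy at B3LYP-D3(BJ)/def2-SVP in the gas phase stands at 52.3 kcal/mol above the complex of the two partners; C1-C8 is 2.56 Å long (bond order 0.04), O5-H10 is 1.48 Å long (0.17), C9-C8 is 1.97 Å long (0.83), O10-H10 is 0.99 Å long (0.70).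

Next I go to the top. Where does the transition state lie? The transition state lies at 54% of the stretch of the path in which the bonds change. I read the same four bonds at that point. 54% into the stretch of the path in which the bonds change, the electronic energy at B3LYP-D3(BJ)/def2-SVP in the gas phase stands at 83.9 kcal/mol above the complex of the two partners; C1-C8 is 2.32 Å long (bond order 0.36), O5-H10 is 1.04 Å long (0.63), C9-C8 is 2.26 Å long (0.35), O10-H10 is 1.45 Å long (0.23). The point at 54% of that stretch is not the path's end: its energy stands 51.7 kcal/mol above the minimum at the product end of the path. The step carries a reaction energy of 32.2 kcal/mol in electronic energy between the minima at the two ends of the path at B3LYP-D3(BJ)/def2-SVP in the gas phase.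

How high is that saddle point? The climb comes out as a barrier of 83.9 kcal/mol in electronic energy above the complex of the two partners at B3LYP-D3(BJ)/def2-SVP in the gas phase. Beside it stands a barrier of 90.2 kcal/mol in electronic energy above the complex of the two partners at ωB97M-V/def2-TZVP//B3LYP-D3(BJ)/def2-SVP in the gas phase. As to the height, the blind forecast of 45.0 kcal/mol for the barrier in electronic energy above the complex of the two partners at B3LYP-D3(BJ)/def2-SVP in the gas phase came out 38.9 kcal/mol too low.

Now I compare the bonds at the saddle point. I take C1-C8 as my yardstick. At the transition state, C1-C8 is less advanced than O10-H10. At the transition state, C1-C8 is less advanced than C9-C8. On position, the blind forecast that the transition state would be late holds: judged by how far the bond changes have come, the transition state is late.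

Next comes the sequence. Do the bonds change together or one after the other? I begin with the pair around H10. Along the path O10-H10 and O5-H10 change together. O10-H10 reaches half of its change at 42% of the stretch of the path in which the bonds change, and O5-H10 reaches half of its change at 42% of that stretch. Then I take the pair around C8. C9-C8 reaches half of its change at 46% of that stretch, and C1-C8 reaches half of its change at 61% of that stretch. The blind forecast that O10-H10 would change before C1-C8 along the path holds: along the path O10-H10 changes before C1-C8.

What shape does the whole path have? The forecast that the path would run in two stages does not hold: the path has a single stage.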